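The first reaction is drawn as `CN(O)[C:12](=O)[C:7](=[O:11])[NH:5]C>>[O+:11]#[C-:7].CN(O)[C:12](=O)[NH:5]C`, the second reaction as `C[NH:4][NH:1][CH2:3][CH2:9]C>>C/[N:4]=[NH+:1]\[CH2-:3].C[CH3:9]`, and I start with what each labelled atom is in its molecule.

In the first reaction C12 and C7 are carbonyl carbons, joined directly to each other. O11 is the carbonyl oxygen on C7. N5 is the amide nitrogen on C7, and it carries one hydrogen and a methyl group. Besides C7, C12 holds its own carbonyl oxygen, which bears no label, and an unlabelled nitrogen with a methyl group and a hydroxyl group.

In the second reaction the molecule is a hydrazine. N4 and N1 are its two nitrogens, bonded to each other. N4 carries a methyl group and H4, the one named hydrogen. N1 carries a hydrogen of its own, with no label, and a propyl chain. C3 is the methylene carbon of the chain bonded to N1, C9 is the next methylene carbon, and an unlabelled methyl group ends the chain.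

Now the bonds of the first reaction. C12-C7 breaks, so the two carbonyl carbons part. N5-C7 breaks as well, and N5-C12 forms: the amide nitrogen leaves the carbon it started on and ends up on C12. C7 and O11 leave as carbon monoxide, drawn with a triple bond, a formal minus on carbon and a formal plus on oxygen. The remaining atoms make a urea, with C12 now holding two nitrogens. The hydroxyl group and the carbonyl oxygen on C12 stand in the product exactly as they stood in the reactant, and so does the methyl group on N5. In the calculation the saddle point has N5, C7 and C12 in a ring of three atoms, with O11 outside that ring. To a synthetic chemist the drawing reads as a carbonyl group taken out from between two nitrogens, which end up on one carbonyl carbon.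

The second reaction works on a different set of atoms. C3-C9 breaks, which cuts the propyl chain between its two methylene carbons. N4-H4 breaks and C9-H4 forms: the hydrogen on N4 ends up on C9. C9 and its methyl group leave as ethane. N1-N4 rises to a double bond, and the remaining atoms are drawn with a formal plus on N1 and a formal minus on C3, which is now a methylene end. N1 keeps its hydrogen and N4 keeps its methyl group. At the saddle point the reacting atoms form a ring of five atoms: N1, N4, H4, C9 and C3. The drawing reads as a two-carbon end taken off the chain, with a hydrogen from the far nitrogen going along with it.

The two drawings share a few features. Both molecules are open chains, and each has a nitrogen with a methyl group on it. Each reaction breaks a carbon-carbon bond, and each ends with a product drawn with a formal plus and a formal minus. In each, one atom changes partners: a nitrogen in the first reaction, a hydrogen in the second reaction. They part on the heteroatoms. The first molecule holds three oxygens, in two carbonyl groups and a hydroxyl group, and its two nitrogens stand apart with the carbonyl carbons between them. The second molecule holds no oxygen, and its two nitrogens are directly bonded.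

Putting the two drawings side by side, I find that one or more of the bonds that form or break in the second reaction end at a hydrogen atom, in the first reaction none does; both start from one molecule and end as more than one; the two are paired because their electronic barriers lie within 5.0 kcal/mol, their heavy atoms within three, they share no molecule and are not of one class.

In the first reaction the hydrogens sit on the two methyl groups, on the amide nitrogen and on the hydroxyl oxygen. In the second reaction they sit on the two methyl groups, the two methylene carbons and the two nitrogens.

The level is ωB97M-V/def2-TZVP on geometries from B3LYP-D3(BJ)/def2-SVP in the gas phase throughout; each barrier is counted from the minimum at the reactant end of the path. Zero-point and thermal terms come from a frequency calculation at B3LYP-D3(BJ)/def2-SVP, at 298.15 K.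

The barrier of the first reaction, kind by kind, in kcal/mol: 79.5 (electronic energy), 76.1 (with zero-point energy), 76.2 (enthalpy), 76.4 (free energy, harmonic, 1 atm), 76.3 (free energy, low modes after Grimme, 1 M).

The second reaction's barrier in kcal/mol: electronic energy 79.3; with zero-point energy 73.9; enthalpy 74.2; free energy (harmonic, 1 atm) 73.4; free energy (low modes after Grimme, 1 M) 73.4.

Moving the standard state from 1 atm to 1 M leaves both free-energy barriers as they are: in each reaction one species goes in and one saddle point comes out. What is left of the last step once the standard state is set aside, about -0.1 in the first reaction and about +0.1 kcal/mol in the second, is the low modes' treatment after Grimme.

In electronic energy the two barriers lie within 1.0 kcal/mol of each other; in free energy (low modes after Grimme, 1 M) the first reaction's is the higher by 2.9 kcal/mol. Zero-point energy changes the first reaction's barrier less the second's by +2.0, the step to enthalpy by -0.2, the step to free energy by +1.0 and the last step by -0.1 kcal/mol: +2.7 kcal/mol in all, from +0.2 kcal/mol in electronic energy to +2.9 kcal/mol in free energy (low modes after Grimme, 1 M); a plus raises the first reaction's barrier against the second's. No other step moves the gap as far as zero-point energy does; in 81 of every 100 pairs of this kind (a hydrogen at the changing bonds in one reaction alone; both from one molecule to more than one) chosen as this one is, computed alike, in which one step leads at all, the same step leads. Adding zero-point energy moves the second reaction's barrier by -5.4 and the first reaction's by -3.4 kcal/mol: the second reaction's step is the lower.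

In the second reaction as drawn, N4-H4 breaks on the nitrogen that carries the methyl group, one bond away from N1 and its propyl chain.

As drawn, the first reaction starts with eight bonds to hydrogen, the second with twelve. Above 2,500 cm-1 the first reaction has eight modes in the reactant and eight at the saddle point, the second twelve and eleven; in both the first count equals the number of bonds to hydrogen atoms; the second reaction has one such mode fewer at its saddle point and one bond to hydrogen that breaks, N4-H4; the first reaction has none fewer and none that breaks. The modes above 2,500 cm-1 move the first reaction's barrier by -0.1 and the second's by -4.5 kcal/mol: the second reaction's part is the lower; all other modes together move the first's by -3.3 and the second's by -0.9 kcal/mol.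

As in 82 of 100 pairs of this kind, the reaction with a hydrogen among the atoms whose bonds form or break has the lower zero-point step; this share is counted over all pairs of the kind, and asks only which zero-point step is the lower. The modes above 2,500 cm-1 are the stretches of the bonds to hydrogen; in the second reaction the hydrogen whose bond breaks has no such stretch at the saddle point, and that stretch's zero-point energy comes off the barrier; all other modes together close again 2.4 kcal/mol of the gap of 4.4 kcal/mol that the modes above 2,500 cm-1 put between the two zero-point steps.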